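Take the reaction as drawn: `C1(/C(Nc2c1c(C#C[C@@H]([N:8](C)CCC[CH2:5][Br:9])[C@@H](C)O)c(F)cc2)=O)=C/c1c(cc[nH]1)OC>>C(c1c2c(ccc1F)NC(/C2=C\c1c(OC)cc[nH]1)=O)#C[C@H]([C@H](O)C)[N+:8]1(C)[CH2:5]CCC1.[Br-:9]`. What sits on the reacting atoms? N8 is a neutral amine nitrogen with three carbons on it: a methyl group, a four-carbon chain, and a branched carbon that carries the alkyne and a carbon with a hydroxyl group. C5 is the methylene end of that chain, and it bears Br9. What happens here is a ring closure in which an amine displaces bromide from its own chain. So N8-C5 forms and C5-Br9 breaks. In the product you see a five-membered ring with a formal positive charge on its nitrogen, beside a bromide ion.

What would you expect from these structures? You would expect charge to be created, since a neutral reactant gives a cation and an anion with nothing around them to absorb that charge. The forecaster reasoned that this should push the barrier up. It reasoned that the short tether should bend the approach at C5 away from a straight line, at some cost. The forecaster thought the branched carbon on N8 should make the nitrogen less basic and raise the barrier slightly. It expected the nearby hydroxyl group and the conjugated ring system to ease the charge separation and lower the barrier. The forecaster reasoned that C5-Br9 should be strongly stretched because the bromide would have to be largely ionized, and that N8-C5 should be fairly advanced.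

Now the calculation. In the reactant you have C5-Br9 of length 1.96 Å at the start of the path. The saddle point shows lengths of 1.99 Å for N8-C5 and 2.57 Å for C5-Br9 in the transition structure. The guess of 2.05 Å for N8-C5 is 0.06 Å longer than the calculated value. On the breaking side, the forecast of 2.50 Å for C5-Br9 is 0.07 Å shorter than the calculated value. How far has each bond changed there? GFN2-xTB provided the bond orders, of Wiberg's kind. The saddle point carries a bond order of 0.38 for N8-C5 at the transition state and a bond order of 0.49 for C5-Br9. The product has N8-C5 of length 1.52 Å in the path's last minimum.

How high is the climb? OrbMol v2 (a neural network potential) yielded both geometries and energies. Barriers start from the minimum at the start of the path, in gas-phase free energy (Grimme's treatment of low modes, 1 atm and 298 K), save where noted. The calculation arrives at a 28.3 kcal/mol barrier. The blind guess of 23.0 kcal/mol for the barrier lies 5.3 kcal/mol under the calculated value. And where does the step finish? The two sides are separated by an 8.3 kcal/mol reaction energy from one end of the path to the other, the products lying together as an ion pair. The path started from one initial conformer. The potential was built to copy ωB97M-V in def2-TZVPD. The reaction energy is uphill only because nothing solvates the ions in the gas phase: in a polar solvent such a ring closure runs downhill, to the ammonium salt.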